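In `COC(OC)/[CH:7]=[CH:5]/[CH2:1][SiH3:3]>>COC(OC)[C@H:7]([CH:5]=[CH2:1])[SiH3:3]`, where between reactant and product does the transition state lie, and how high is it?

The step drawn here, read from left to right, is a 1,3-silyl shift of an allylsilane.

The answer starts from the drawn structures. In the reactant, Si3 is bonded to the methylene carbon C1. C1 is joined to C5, and C5 carries a double bond to C7. C7 bears the carbon with the two methoxy groups. In the product, Si3 is bonded to C7, the same acetal carbon stays on C7, and C1 has become a terminal methylene on C5. So Si3-C7 forms and Si3-C1 breaks, while C5-C7 drops to a single bond and C1-C5 rises to a double bond. Silicon leaves one end of a three-carbon chain and arrives at the other.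

Is there an intermediate between those two ends? The path has a single stage. The saddle point has a single imaginary frequency of 422i cm-1, and of the stretching of the two forming and breaking bonds in the imaginary mode, Si3-C7 makes up 47%.

How long are the two bonds to silicon at that point? The optimised structure has 2.32 Å for Si3-C7 and 2.31 Å for Si3-C1 at the transition state. For comparison, the two ends of the path have Si3-C1 at 1.90 Å at the reactant end of the path and Si3-C7 at 1.92 Å at the product end of the path.

How far has each bond come? The measure for this is the bond order, and the bond orders are of Wiberg's kind, in the IAO basis and the charges are IAO charges, at B3LYP-D3(BJ)/def2-SVP. At the saddle point the calculation has a bond order of 0.26 for Si3-C7 at the transition state and a bond order of 0.27 for Si3-C1. The chain carbons show a bond order of 1.30 for C1-C5 and a bond order of 1.27 for C5-C7. Counted against the two ends of the path, Si3-C7 has made 28% of its change in bond order, and Si3-C1 has made 73% of its change in bond order. Si3-C1 is further along than Si3-C7 at the transition state. Taking the two bonds to silicon as a pair, the two forming and breaking bonds have made 50% of their change in bond order on average at the transition state, with a synchronicity of 0.55 at the transition state. This answers the question of position: the saddle point is central.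

Which way does charge move at the three atoms involved? At the migrating atom, the path has Si3 with a charge of 0.64 e at the reactant end of the path and Si3 with a charge of 0.75 e at the transition state. On the side of the breaking bond it has C1 with a charge of -0.51 e at the reactant end of the path and C1 with a charge of -0.44 e at the transition state. On the side of the forming bond it has C7 with a charge of -0.18 e at the reactant end of the path and C7 with a charge of -0.32 e at the transition state.

How high is the barrier? For the energies, barriers are counted from the reactant at its lowest located minimum; unless something else is named they are given in free energy (harmonic, 1 M), in the gas phase, at PBE0-D3(BJ)/def2-TZVP//B3LYP-D3(BJ)/def2-SVP. The calculation gives a 44.6 kcal/mol barrier in free energy (harmonic, 1 M) above the reactant at its lowest located minimum at PBE0-D3(BJ)/def2-TZVP//B3LYP-D3(BJ)/def2-SVP in the gas phase.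

Where does the step end? It closes with a reaction energy in free energy (harmonic, 1 M) between the separate, relaxed molecules of the two sides at PBE0-D3(BJ)/def2-TZVP//B3LYP-D3(BJ)/def2-SVP in the gas phase that comes to 3.5 kcal/mol.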